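`C[C:5](=[O:2])/[CH:8]=[CH:7]/C(F)(F)F.C1C[CH:6]=[CH:9]O1`

Six atoms make the ring where the bonds change: O2, C5, C8 and C7 on one partner, C6 and C9 on the other. The step as drawn is `C[C:5](=[O:2])/[CH:8]=[CH:7]/C(F)(F)F.C1C[CH:6]=[CH:9]O1>>C[C:5]1=[CH:8][C@H:7](C(F)(F)F)[C@H:6]2CCO[C@H:9]2[O:2]1`. As drawn, from left to right, this step is a hetero-Diels-Alder reaction of a heterodiene with an alkene.

Reading the structures: C5 carries the methyl group and O2, C7 carries the trifluoromethyl group, and C9 is the ring carbon bonded to the ring oxygen. C7 bonds to C6 and O2 bonds to C9, so a new ring closes. C8-C5 rises to a double bond. C7-C8, C5-O2 and C6-C9 each drop to a single bond. The saddle point in the calculation has the exo shape.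

That is one saddle point, but what is its barrier? How high is it, and counted from where? How far does the number move with the level of theory, and with a continuum solvent?

Convention for these notes: energies are given in electronic energy at ωB97M-V/def2-TZVP//B3LYP-D3(BJ)/def2-SVP in the gas phase and a barrier is counted from the separated molecules, unless something else is named. The climb to the saddle point comes out as a 19.3 kcal/mol barrier at ωB97M-V/def2-TZVP//B3LYP-D3(BJ)/def2-SVP in the gas phase, in electronic energy, above the separated molecules.

Now the starting point of the count. The two partners can also form a complex, the minimum at the reactant end of the path, and that gives a second zero. For the same saddle point the calculation gives a 26.5 kcal/mol barrier at ωB97M-V/def2-TZVP//B3LYP-D3(BJ)/def2-SVP in the gas phase, in electronic energy, above the complex of the two partners. How far apart do the two zeros lie at the level of the geometries? Counted from the complex of the two partners the barrier in electronic energy at B3LYP-D3(BJ)/def2-SVP in the gas phase is 10.2 kcal/mol higher than counted from the separated molecules. The depth of the complex is no sharp number here: in a double-zeta basis close partners borrow each other's basis functions, and that lowers both the complex and the transition state by a few kcal/mol against the separated molecules.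

Next question: what happens when the structures stay put and only the level of theory changes? One set of structures, the saddle point and the minima on both sides as optimised at B3LYP-D3(BJ)/def2-SVP, gives a barrier in electronic energy above the separated molecules in the gas phase of 10.7 kcal/mol at B3LYP-D3(BJ)/def2-SVP, 10.7 kcal/mol at B3LYP-D3(BJ)/6-31G(d), 9.7 kcal/mol at PBE0-D3(BJ)/def2-SVP, 15.4 kcal/mol at ωB97X-D/def2-SVP and 19.3 kcal/mol at ωB97M-V/def2-TZVP.

Now each shift against the level of the geometries, one at a time. With the functional kept and the basis set changed, from B3LYP-D3(BJ)/def2-SVP to B3LYP-D3(BJ)/6-31G(d)//B3LYP-D3(BJ)/def2-SVP the barrier, counted from the separated molecules, moves by 0.0 kcal/mol: the two values count as about the same; both barriers are in electronic energy in the gas phase. Here is another functional on the same basis set: with B3LYP-D3(BJ)/def2-SVP as the reference, PBE0-D3(BJ)/def2-SVP//B3LYP-D3(BJ)/def2-SVP moves the barrier, counted from the separated molecules, by no more than 1.0 kcal/mol, in electronic energy in the gas phase: the two values count as about the same. And a third functional on that basis set: with B3LYP-D3(BJ)/def2-SVP as the reference, ωB97X-D/def2-SVP//B3LYP-D3(BJ)/def2-SVP gives a barrier, counted from the separated molecules, that is 4.7 kcal/mol higher, in electronic energy in the gas phase.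

Last come the continuum solvents, each one in two models. The first solvent: the barrier, counted from the separated molecules, moves by 0.7 kcal/mol on the way from the gas phase into a conductor-like polarizable continuum model of acetonitrile, at B3LYP-D3(BJ)/def2-SVP, in electronic energy: the two values count as about the same, and the barrier, counted from the separated molecules, rises by 1.1 kcal/mol on the way from the gas phase into the SMD (solvation model based on density) continuum model of acetonitrile, at B3LYP-D3(BJ)/def2-SVP, in electronic energy. The second solvent: the barrier, counted from the separated molecules, moves by 0.4 kcal/mol on the way from the gas phase into a conductor-like polarizable continuum model of toluene, at B3LYP-D3(BJ)/def2-SVP, in electronic energy: the two values count as about the same, and the barrier, counted from the separated molecules, rises by 1.3 kcal/mol on the way from the gas phase into the SMD (solvation model based on density) continuum model of toluene, at B3LYP-D3(BJ)/def2-SVP, in electronic energy.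

Where does the step lead?

The step has a -27.6 kcal/mol reaction energy at ωB97M-V/def2-TZVP//B3LYP-D3(BJ)/def2-SVP in the gas phase, in electronic energy, between the minima at the two ends of the path. The calculation also finds a -24.7 kcal/mol reaction energy at B3LYP-D3(BJ)/def2-SVP in the gas phase, in electronic energy, between the minima at the two ends of the path.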